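What could the forecaster see, and what not? It had the structures, the bonds that change, the level, the medium and the question. It had no number from the calculation.

What is drawn? The step is `Fc1ccc(/[CH:1]=[S+:4]/[O-:3])cc1.FC(F)(F)[C:9]#[CH:6]>>Fc1ccc([C@@H:1]2[S:4][O:3][CH:6]=[C:9]2C(F)(F)F)cc1`.

The step drawn here, read from left to right, is a 1,3-dipolar cycloaddition of a sulfine (a thiocarbonyl oxide) to an alkyne.

Partner A is `[O-:3]/[S+:4]=[CH:1]/c1ccc(F)cc1`, which bears C1, O3 and S4, and partner B is `[CH:6]#[C:9]C(F)(F)F`, which bears C6 and C9.

What can be read off the drawing alone? C1 bears a hydrogen and an aryl ring with a fluorine atom on it. S4 stands between C1 and O3, with a formal positive charge on S4 and a formal negative charge on O3. In the alkyne, C9 bears the trifluoromethyl group and C6 bears a hydrogen. Two bonds form, C1-C9 and O3-C6. The product holds a five-membered ring of C1, S4, O3, C6 and C9. C1-S4 drops to a single bond, and C9-C6 is a double bond in that ring.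

Where did the forecaster look for the stronger bonding? The forecaster reasoned, probably mistakenly, that C1 would carry the nucleophilic character of the dipole, which in a sulfine is usually placed on the oxygen. It thought the aryl group would add to that supposed character of C1. On that premise, O3 was expected to be the less reactive end. The forecaster thought C6 would be the electron-poor carbon of the alkyne. It reasoned that the pairing of C1 with C9 would rest on a better orbital match. It expected C1-C9 to be the more advanced bond at the transition state, and it expected O3-C6 to stay the longer of the two.

What did the forecaster expect to stand in the way? The forecaster reasoned that the linear triple bond would have to bend before overlap became good. It expected the sulfine to lose its conjugation with the aryl ring on the way. It thought the trifluoromethyl group would help by lowering the alkyne orbitals, but it expected a clear free-energy barrier to remain.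

How far along should the transition state stand? The forecaster judged the partners moderately matched. It expected a central transition state.

What kind of path does the calculation find? Along the path the bonds change in one stage.

How long are the new bonds at the saddle point? The optimised structure has C1-C9 measuring 2.35 Å at the transition state. The forecast of 2.15 Å for C1-C9 was 0.20 Å too short. The oxygen end of the ring shows O3-C6 measuring 2.01 Å. The forecast of 2.35 Å for O3-C6 was 0.34 Å too long. Next come C1-C9 measuring 1.52 Å at the product end of the path and O3-C6 measuring 1.34 Å.

How far have the bonds come? The charges are IAO charges and the bond orders are of Wiberg's kind, in the IAO basis, at B3LYP-D3(BJ)/def2-SVP. The new bonds stand at C1-C9 with a bond order of 0.26 at the transition state and O3-C6 with a bond order of 0.35. The bonds of the two partners show C1-S4 with a bond order of 1.33, C9-C6 with a bond order of 2.47 and O3-S4 with a bond order of 1.13. C1-C9 has covered 26% of the way to its product bond order, and O3-C6 has covered 30% of the way to its product bond order. The forecast that C1-C9 would be the more advanced bond, and O3-C6 the longer, does not hold. On average the two forming bonds stand at 28% of their change in bond order. The blind forecast that the transition state would be central does not hold: this is an early transition state.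

How much charge has crossed between the partners? Partner A has given up 0.06 e of charge at the transition state, and partner B has taken up 0.06 e of charge at the transition state. On the dipole, the calculation sets C1 with a charge of -0.36 e at the reactant end of the path beside C1 with a charge of -0.27 e at the transition state. The oxygen end has O3 with a charge of -0.79 e at the reactant end of the path beside O3 with a charge of -0.67 e at the transition state.

Now the energies. Barriers are counted from the complex of the two partners; unless something else is named they are given in free energy (harmonic, 1 M), in the gas phase, at ωB97M-V/def2-TZVP//B3LYP-D3(BJ)/def2-SVP.

Which pair of frontier orbitals lies closer? Partner A has the HOMO of partner A at -6.3 eV at B3LYP-D3(BJ)/def2-SVP, along with the LUMO of partner A at -2.7 eV at B3LYP-D3(BJ)/def2-SVP. Partner B has the HOMO of partner B at -8.9 eV at B3LYP-D3(BJ)/def2-SVP, along with the LUMO of partner B at -0.3 eV at B3LYP-D3(BJ)/def2-SVP. The gap from the HOMO of partner A to the LUMO of partner B at B3LYP-D3(BJ)/def2-SVP, 5.9 eV, is smaller than the gap from the HOMO of partner B to the LUMO of partner A at B3LYP-D3(BJ)/def2-SVP, 6.2 eV.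

What does it cost to bend the partners into their shapes at the saddle point? The electronic distortion energy of partner A at B3LYP-D3(BJ)/def2-SVP in the gas phase, 8.5 kcal/mol, is smaller than that of partner B, 10.2 kcal/mol. Against this stands an electronic interaction energy of -14.6 kcal/mol between the two distorted partners at the transition state at B3LYP-D3(BJ)/def2-SVP in the gas phase.

What does the whole step come to? The two minima are separated by a reaction energy of -47.4 kcal/mol in free energy (harmonic, 1 M) between the minima at the two ends of the path at ωB97M-V/def2-TZVP//B3LYP-D3(BJ)/def2-SVP in the gas phase.

How high is the climb? The calculation gives a 23.3 kcal/mol barrier in free energy (harmonic, 1 M) above the complex of the two partners at ωB97M-V/def2-TZVP//B3LYP-D3(BJ)/def2-SVP in the gas phase. The blind forecast of 24.0 kcal/mol for the barrier in free energy (harmonic, 1 M) above the complex of the two partners at ωB97M-V/def2-TZVP//B3LYP-D3(BJ)/def2-SVP in the gas phase was 0.7 kcal/mol too high, which counts as a hit.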